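`C/[CH:1]=[CH:5]/[CH2:6][O:8]/[CH:3]=[CH:4]/Oc1ccccc1`

Study note on one step. A methyl group sits on C1, with C5 next to it, and a phenoxy group sits on C4, with C3 next to it. O8 joins C6 to C3.

As drawn: `C/[CH:1]=[CH:5]/[CH2:6][O:8]/[CH:3]=[CH:4]/Oc1ccccc1>>C[C@H:1]([CH:5]=[CH2:6])[C@H:4](Oc1ccccc1)[CH:3]=[O:8]`.

The step drawn here, read from left to right, is a Claisen-type [3,3]-sigmatropic rearrangement of an allyl vinyl or allyl aryl ether, sulfide or amine.

C4-C1 forms and O8-C6 breaks. C3-O8 rises to a double bond, and so does C6-C5. C4-C3 and C5-C1 each drop to a single bond. In the calculation the reacting atoms form a ring of six atoms at the saddle point, a chair.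

What would the structures alone suggest? The forecaster reasoned that the lone pair of the phenoxy oxygen would stabilise partial positive character building up at C4. It expected a barrier a little below that of the unsubstituted allyl vinyl ether. The forecaster judged the change from ether to aldehyde to be exothermic by nature. It expected a moderate release of energy because the product alkene should carry fewer substituents than the reactant alkene. It thought the phenoxy oxygen next to the carbonyl carbon would raise the product through lone-pair repulsion.

Now the climb itself. The setting, unless another is named: electronic energy, ωB97M-V/def2-TZVP//B3LYP-D3(BJ)/def2-SVP, the gas phase, with a barrier measured from the reactant at its lowest located minimum.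

The calculation gives a barrier that comes to 28.7 kcal/mol above the reactant at its lowest located minimum, in electronic energy at ωB97M-V/def2-TZVP//B3LYP-D3(BJ)/def2-SVP in the gas phase.

The blind forecast of 27.0 kcal/mol for the barrier in electronic energy above the reactant at its lowest located minimum at ωB97M-V/def2-TZVP//B3LYP-D3(BJ)/def2-SVP in the gas phase came out 1.7 kcal/mol too low, which counts as a hit.

Next, the kind of energy. Zero-point energy comes in and gives a barrier that comes to 27.3 kcal/mol above the reactant at its lowest located minimum, in electronic energy with zero-point energy at ωB97M-V/def2-TZVP//B3LYP-D3(BJ)/def2-SVP in the gas phase. Enthalpy is next, with a barrier that comes to 26.8 kcal/mol above the reactant at its lowest located minimum, in enthalpy at ωB97M-V/def2-TZVP//B3LYP-D3(BJ)/def2-SVP in the gas phase. Harmonic free energy brings a barrier that comes to 28.9 kcal/mol above the reactant at its lowest located minimum, in free energy (harmonic, 1 atm) at ωB97M-V/def2-TZVP//B3LYP-D3(BJ)/def2-SVP in the gas phase.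

The treatment of low modes after Grimme gives each vibration an entropy between that of a harmonic oscillator and that of a free rotor, closer to the rotor the softer the vibration, and it leaves zero-point energy and enthalpy harmonic. Applied to this saddle point, it yields a barrier that comes to 28.3 kcal/mol above the reactant at its lowest located minimum, in free energy (low modes after Grimme, 1 atm) at ωB97M-V/def2-TZVP//B3LYP-D3(BJ)/def2-SVP in the gas phase.

The standard state is the last switch, and the harmonic treatment there yields a barrier that comes to 28.9 kcal/mol above the reactant at its lowest located minimum, in free energy (harmonic, 1 M) at ωB97M-V/def2-TZVP//B3LYP-D3(BJ)/def2-SVP in the gas phase. Under that standard state, the Grimme treatment yields a barrier that comes to 28.3 kcal/mol above the reactant at its lowest located minimum, in free energy (low modes after Grimme, 1 M) at ωB97M-V/def2-TZVP//B3LYP-D3(BJ)/def2-SVP in the gas phase.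

Now the geometries stay put and the level changes. Level after level on the same structures (the saddle point and the minima on both sides, from B3LYP-D3(BJ)/def2-SVP), the barrier in electronic energy above the reactant at its lowest located minimum in the gas phase reads 22.5 kcal/mol at B3LYP-D3(BJ)/def2-SVP, 20.9 kcal/mol at B3LYP-D3(BJ)/6-31G(d), 21.4 kcal/mol at B3LYP-D3(BJ)/def2-TZVP, 29.8 kcal/mol at M06-2X/def2-TZVP and 28.7 kcal/mol at ωB97M-V/def2-TZVP.

Changing the basis set alone, with B3LYP-D3(BJ)/def2-SVP as the reference, B3LYP-D3(BJ)/6-31G(d)//B3LYP-D3(BJ)/def2-SVP gives a barrier, counted from the reactant at its lowest located minimum, that is 1.6 kcal/mol lower, in electronic energy in the gas phase. Changing it again, with B3LYP-D3(BJ)/def2-SVP as the reference, B3LYP-D3(BJ)/def2-TZVP//B3LYP-D3(BJ)/def2-SVP gives a barrier, counted from the reactant at its lowest located minimum, that is 1.1 kcal/mol lower, in electronic energy in the gas phase. Changing the functional as well, with B3LYP-D3(BJ)/def2-SVP as the reference, M06-2X/def2-TZVP//B3LYP-D3(BJ)/def2-SVP gives a barrier, counted from the reactant at its lowest located minimum, that is 7.3 kcal/mol higher, in electronic energy in the gas phase.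

Last, where the step leads. The path ends with a reaction energy of -18.9 kcal/mol between the minima at the two ends of the path, in electronic energy at ωB97M-V/def2-TZVP//B3LYP-D3(BJ)/def2-SVP in the gas phase.

The geometry's own level has a reaction energy of -16.8 kcal/mol between the minima at the two ends of the path, in electronic energy at B3LYP-D3(BJ)/def2-SVP in the gas phase.

Another count gives a reaction energy of -17.9 kcal/mol between the reactant and the product, each at its lowest located minimum, in electronic energy at ωB97M-V/def2-TZVP//B3LYP-D3(BJ)/def2-SVP in the gas phase.

The blind forecast of -15.0 kcal/mol for the reaction energy in electronic energy between the reactant and the product, each at its lowest located minimum at ωB97M-V/def2-TZVP//B3LYP-D3(BJ)/def2-SVP in the gas phase came out 2.9 kcal/mol too high.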